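The bonds to be made and broken are read from the labelled reaction `C[C@@H:3]1[O:4][C:2](=O)[CH2:6][CH:8]=[C:9]1c1cccc(C(F)(F)F)c1>>C/[CH:3]=[C:9](\c1cccc(C(F)(F)F)c1)[CH:8]=[CH2:6].O=[C:2]=[O:4]`. As drawn, from left to right, this step is a retro-hetero-Diels-Alder loss of carbon dioxide from a 3,6-dihydro-2-pyranone to a diene. Two bonds break, C6-C2 and C3-O4, and no pair of atoms that is unbonded in the reactant becomes bonded in the products. The reactant is a cyclic ester built on one six-membered ring, which runs C3, O4, C2, C6, C8, C9 and back to C3. C2 is the carbonyl carbon, bearing its exocyclic oxygen and joined to the ring oxygen O4. C6 is a methylene carbon between C2 and C8. C8 carries one hydrogen and is double-bonded to C9. C9 carries the aryl group, a phenyl ring with a trifluoromethyl group in the meta position, and is joined to C3. C3 is a stereocentre that bears a methyl group and one hydrogen and is joined to O4. The two breaking bonds flank O4-C2, so C2 and O4 leave as one unit with the exocyclic oxygen, and O4-C2 rises to a double bond. The other four ring atoms remain linked as an open chain, in which C6-C8 rises to a double bond, C8-C9 drops to a single bond and C9-C3 rises to a double bond. The new diene ends in a methylene group at C6 and in C3, which keeps its methyl group and hydrogen, while the aryl group stays on the inner carbon C9. The stereocentre at C3 is gone, and the C9-C3 double bond is drawn with a defined geometry. Geometries from B3LYP-D3(BJ)/def2-SVP; on them electronic energies in the gas phase, barriers from the reactant at its lowest located minimum. From M06-2X/def2-TZVP to ωB97M-V/def2-TZVP this step's barrier goes from 43.6 kcal/mol to 42.3 kcal/mol: by -1.3 kcal/mol. For that change the class's median is -1.4 kcal/mol over 476 steps computed alike; eight of ten lie between -1.8 kcal/mol and -0.9 kcal/mol; this step lies inside that span. The barrier at M06-2X/def2-TZVP with the class's median added came within 0.5 kcal/mol of the barrier at ωB97M-V/def2-TZVP in eight of ten or more of these steps: allow for as much on a next step of the class. Held against this step: the sum, 42.2 kcal/mol, lies 0.1 kcal/mol from the barrier at ωB97M-V/def2-TZVP, 42.3 kcal/mol: inside the allowance.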